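Start with what stands in the drawing: `C[C:5](=O)[O:7]/[C:4](C)=[CH:2]\[C:1](C)=[N:9]\C1CC1>>C[C:5](=O)[N:9](C1CC1)/[C:1](C)=[CH:2]\[C:4](C)=[O:7]`. On the left, C5 is the carbonyl carbon of an acetyl group, and it is bonded to O7. O7 sits on C4, which also bears a methyl group and is doubly bonded to C2. C2 carries one hydrogen and is joined to C1, which bears a second methyl group and is doubly bonded to N9. N9 carries the cyclopropyl ring. On the right, the acetyl group stands on N9.

The step drawn here, read from left to right, is a 1,5-shift of an acyl group from oxygen to nitrogen.

What has to change? N9-C5 forms and O7-C5 breaks. C1-C2 rises to a double bond, and so does C4-O7. N9-C1 drops to a single bond, and so does C2-C4.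

Before trusting any energy, a sceptic asks where the structures come from. The saddle point and the minima on both sides were optimised at B3LYP-D3(BJ)/def2-SVP, and every other level named here is a single point on those geometries. Three things are open. How high is the saddle point? Where does the product lie relative to the reactant? How far does each number differ from level to level?

Barriers are counted from the reactant at its lowest located minimum; unless something else is named they are given in electronic energy, in the gas phase, at B3LYP-D3(BJ)/def2-SVP.

The calculation finds a barrier in electronic energy above the reactant at its lowest located minimum at B3LYP-D3(BJ)/def2-SVP in the gas phase that comes to 8.2 kcal/mol. The whole step has a reaction energy in electronic energy between the separate, relaxed molecules of the two sides at B3LYP-D3(BJ)/def2-SVP in the gas phase that comes to -9.6 kcal/mol.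

Does that barrier depend on the basis set? The saddle point now has a barrier in electronic energy above the reactant at its lowest located minimum at B3LYP-D3(BJ)/def2-TZVP//B3LYP-D3(BJ)/def2-SVP in the gas phase that comes to 9.4 kcal/mol. The whole step carries a reaction energy in electronic energy between the separate, relaxed molecules of the two sides at B3LYP-D3(BJ)/def2-TZVP//B3LYP-D3(BJ)/def2-SVP in the gas phase that comes to -8.5 kcal/mol. Set against B3LYP-D3(BJ)/def2-SVP, B3LYP-D3(BJ)/def2-TZVP//B3LYP-D3(BJ)/def2-SVP raises the barrier, counted from the reactant at its lowest located minimum, by 1.2 kcal/mol, both in electronic energy in the gas phase.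

What about another functional with the original basis set? The saddle point has a barrier in electronic energy above the reactant at its lowest located minimum at PBE0-D3(BJ)/def2-SVP//B3LYP-D3(BJ)/def2-SVP in the gas phase that comes to 6.6 kcal/mol. The whole step carries a reaction energy in electronic energy between the separate, relaxed molecules of the two sides at PBE0-D3(BJ)/def2-SVP//B3LYP-D3(BJ)/def2-SVP in the gas phase that comes to -10.2 kcal/mol. Set against B3LYP-D3(BJ)/def2-SVP, PBE0-D3(BJ)/def2-SVP//B3LYP-D3(BJ)/def2-SVP lowers the barrier, counted from the reactant at its lowest located minimum, by 1.5 kcal/mol, both in electronic energy in the gas phase.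

And with its larger basis set, PBE0-D3(BJ)/def2-TZVP? The saddle point has a barrier in electronic energy above the reactant at its lowest located minimum at PBE0-D3(BJ)/def2-TZVP//B3LYP-D3(BJ)/def2-SVP in the gas phase that comes to 7.8 kcal/mol. The whole step carries a reaction energy in electronic energy between the separate, relaxed molecules of the two sides at PBE0-D3(BJ)/def2-TZVP//B3LYP-D3(BJ)/def2-SVP in the gas phase that comes to -8.7 kcal/mol. Set against B3LYP-D3(BJ)/def2-SVP, PBE0-D3(BJ)/def2-TZVP//B3LYP-D3(BJ)/def2-SVP moves the barrier, counted from the reactant at its lowest located minimum, by 0.4 kcal/mol, which counts as about the same, both in electronic energy in the gas phase.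

What does the third functional give, first with the smaller of its two basis sets? The saddle point has a barrier in electronic energy above the reactant at its lowest located minimum at M06-2X/6-31G(d)//B3LYP-D3(BJ)/def2-SVP in the gas phase that comes to 10.2 kcal/mol. The whole step carries a reaction energy in electronic energy between the separate, relaxed molecules of the two sides at M06-2X/6-31G(d)//B3LYP-D3(BJ)/def2-SVP in the gas phase that comes to -8.1 kcal/mol. Set against B3LYP-D3(BJ)/def2-SVP, M06-2X/6-31G(d)//B3LYP-D3(BJ)/def2-SVP raises the barrier, counted from the reactant at its lowest located minimum, by 2.0 kcal/mol, both in electronic energy in the gas phase.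

And with the larger of the two? The saddle point has a barrier in electronic energy above the reactant at its lowest located minimum at M06-2X/6-311+G(d,p)//B3LYP-D3(BJ)/def2-SVP in the gas phase that comes to 9.8 kcal/mol. The whole step carries a reaction energy in electronic energy between the separate, relaxed molecules of the two sides at M06-2X/6-311+G(d,p)//B3LYP-D3(BJ)/def2-SVP in the gas phase that comes to -9.8 kcal/mol. Set against B3LYP-D3(BJ)/def2-SVP, M06-2X/6-311+G(d,p)//B3LYP-D3(BJ)/def2-SVP raises the barrier, counted from the reactant at its lowest located minimum, by 1.6 kcal/mol, both in electronic energy in the gas phase.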